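The azide `C=CC[N:2]=[N+:6]=[N-:7]` carries an allyl group on N2, while N7 at the other end bears no substituent and N6 stands between them. The alkene `N#CC[CH:9]=[CH2:4]` has a cyanomethyl group on C9, and C4 is its methylene end. One saturated carbon separates the cyano group from the double bond. Each end of the azide can bond to either end of the alkene, and the fork lies in which end meets which.

One path goes by the name substituted carbon at terminal nitrogen: `C=CC[N:2]=[N+:6]=[N-:7].N#CC[CH:9]=[CH2:4]>>C=CC[N:2]1[N:6]=[N:7][C@@H:9](CC#N)[CH2:4]1`. Here N2-C4 and N7-C9 form, and the product is `C=CCN1C[C@H](CC#N)N=N1`. The other path goes by the name substituted carbon at substituted nitrogen: `C=CC[N:2]=[N+:6]=[N-:7].N#CC[CH:9]=[CH2:4]>>C=CC[N:2]1[N:6]=[N:7][CH2:4][C@H:9]1CC#N`. Here N2-C9 and N7-C4 form, and the product is `C=CC[N:2]1[N:6]=[N:7][CH2:4][C@H:9]1CC#N`. Each product holds a five-membered ring. N2-N6 drops to a single bond on both paths, and C4-C9 drops to a single bond too.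

The forecaster reasoned that the cyano group could not conjugate with the double bond and would act only as a mild inductive pull. The forecaster argued that the occupied pi orbital of the alkene and the empty orbital of the azide would control the addition. The forecaster thought that N7 would carry the larger coefficient on the azide and that C4 would carry the larger one on the alkene. It reasoned that alkyl substitution would polarise the pi orbital away from C9, and that the weak pull of the cyano group would reduce this without reversing it. On that orbital match N7 should pair with C4 and N2 with C9. The forecaster expected a penalty for setting C9 beside the allyl-bearing N2, and it expected the electronic preference to outweigh that penalty. The forecaster expected that the substituted carbon at substituted nitrogen path would have the lower barrier, and it guessed a figure for the gap between the two.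

What follows is electronic energy at ωB97M-V/def2-TZVP on geometries from B3LYP-D3(BJ)/def2-SVP in the gas phase, with each barrier counted from the separated molecules, wherever nothing else is named. On the two barriers, the blind forecast that the substituted carbon at substituted nitrogen path would have the lower barrier does not hold: the barrier in electronic energy above the separated molecules at ωB97M-V/def2-TZVP//B3LYP-D3(BJ)/def2-SVP in the gas phase on the substituted carbon at terminal nitrogen path, 17.4 kcal/mol, is lower than that on the substituted carbon at substituted nitrogen path, 19.1 kcal/mol. The blind forecast of 1.5 kcal/mol for the gap by which the substituted carbon at substituted nitrogen path would lie below the other, both barriers taken in electronic energy above the separated molecules at ωB97M-V/def2-TZVP//B3LYP-D3(BJ)/def2-SVP in the gas phase, came out 3.2 kcal/mol too large. The barrier in electronic energy above the separated molecules at ωB97M-V/def2-TZVP//B3LYP-D3(BJ)/def2-SVP in the gas phase of the substituted carbon at terminal nitrogen path lies 1.7 kcal/mol below that of the substituted carbon at substituted nitrogen path. Of the two routes, then, the substituted carbon at terminal nitrogen path is favoured over the substituted carbon at substituted nitrogen path, of the paths computed.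

What sets the two transition states apart can be asked atom by atom. By bond order is meant the Wiberg bond order in the IAO basis, by charge the IAO charge, at B3LYP-D3(BJ)/def2-SVP. At each transition state the reacting atoms form a ring of five atoms. The transition state is early in both paths. How far have the new bonds come at each saddle point? N2-C4 stands at 36% of its change in bond order at the transition state of the substituted carbon at terminal nitrogen path, and N7-C9 stands at 36% of its change in bond order. Put as a comparison of the pair, N2-C4 and N7-C9 are about equally far along at the transition state of the substituted carbon at terminal nitrogen path. The other path has its own pair of new bonds: N2-C9 stands at 34% of its change in bond order at the transition state of the substituted carbon at substituted nitrogen path, and N7-C4 stands at 40% of its change in bond order.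

The charges on the reacting atoms come next. At the terminal nitrogen, the charge on N7 at the transition state of the substituted carbon at substituted nitrogen path, -0.18 e, and that at the transition state of the substituted carbon at terminal nitrogen path, -0.19 e, are about the same. At N2 the two saddle points carry -0.19 e on N2 at the transition state of the substituted carbon at terminal nitrogen path and -0.21 e on N2 at the transition state of the substituted carbon at substituted nitrogen path. The alkene carbons hold -0.25 e on C4 at the transition state of the substituted carbon at terminal nitrogen path and -0.15 e on C9. Across the fork the same two atoms hold -0.30 e on C4 at the transition state of the substituted carbon at substituted nitrogen path and -0.09 e on C9.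

On the product side, the reaction energy in electronic energy between the separate, relaxed molecules of the two sides at ωB97M-V/def2-TZVP//B3LYP-D3(BJ)/def2-SVP in the gas phase on the substituted carbon at substituted nitrogen path, -32.2 kcal/mol, and that on the substituted carbon at terminal nitrogen path, -31.8 kcal/mol, are about the same. For a second pair of barriers, the barrier in electronic energy above the separated molecules at B3LYP-D3(BJ)/def2-SVP in the gas phase on the substituted carbon at substituted nitrogen path, 11.9 kcal/mol, is higher than that on the substituted carbon at terminal nitrogen path, 10.6 kcal/mol.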